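`O=[C:3]([N:2]=[N+:4]=[N-:6])[c:5]1cccc(Cc2ccccc2)c1`

The carbonyl carbon C3 carries its oxygen, the aryl ring through C5, and the azide chain through N2, with N4 and N6 beyond it. The ring bears a benzyl group meta to C5. The step as drawn is `O=[C:3]([N:2]=[N+:4]=[N-:6])[c:5]1cccc(Cc2ccccc2)c1>>[N:6]#[N:4].O=[C:3]=[N:2][c:5]1cccc(Cc2ccccc2)c1`. As drawn, from left to right, this step is a Curtius rearrangement.

Which bonds change? C5-N2 forms, C5-C3 breaks and N2-N4 breaks, so the ring moves from carbon to nitrogen and N4 and N6 leave as dinitrogen. C3-N2 rises to a double bond, which gives the isocyanate group.

How hard should this be, and what should it release? The forecaster reasoned that an aryl group should migrate well. It reasoned that the pi system of the ring would support the partial positive charge at the migrating carbon. The forecaster judged that the meta benzyl group would change the barrier very little. The forecaster expected a barrier toward the low end of the range for acyl azides. The forecaster reasoned that a weak nitrogen-nitrogen bond would be traded for the triple bond of dinitrogen. It thought the isocyanate would gain a strong carbon-nitrogen double bond for the loss of only a carbon-carbon single bond. The forecaster concluded that the step should run downhill.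

How high is the barrier, then? The level is ωB97M-V/def2-TZVP//B3LYP-D3(BJ)/def2-SVP in the gas phase and the energies are given in electronic energy, unless something else is named; a barrier is counted from the reactant at its lowest located minimum. The calculation gives a 31.8 kcal/mol barrier in electronic energy above the reactant at its lowest located minimum at ωB97M-V/def2-TZVP//B3LYP-D3(BJ)/def2-SVP in the gas phase. The blind forecast of 27.0 kcal/mol for the barrier in electronic energy above the reactant at its lowest located minimum at ωB97M-V/def2-TZVP//B3LYP-D3(BJ)/def2-SVP in the gas phase was 4.8 kcal/mol too low.

What does the barrier become in other kinds of energy? Adding zero-point energy brings a 28.5 kcal/mol barrier in electronic energy with zero-point energy above the reactant at its lowest located minimum at ωB97M-V/def2-TZVP//B3LYP-D3(BJ)/def2-SVP in the gas phase. For enthalpy the computed figure is a 29.1 kcal/mol barrier in enthalpy above the reactant at its lowest located minimum at ωB97M-V/def2-TZVP//B3LYP-D3(BJ)/def2-SVP in the gas phase. The free energy of activation is the difference in Gibbs free energy between the saddle point and the reactant. Its first value here is a 25.6 kcal/mol barrier in free energy (harmonic, 1 atm) above the reactant at its lowest located minimum at ωB97M-V/def2-TZVP//B3LYP-D3(BJ)/def2-SVP in the gas phase. The other standard state gives a 25.6 kcal/mol barrier in free energy (harmonic, 1 M) above the reactant at its lowest located minimum at ωB97M-V/def2-TZVP//B3LYP-D3(BJ)/def2-SVP in the gas phase. With the low modes treated apart comes a 27.0 kcal/mol barrier in free energy (low modes after Grimme, 1 atm) above the reactant at its lowest located minimum at ωB97M-V/def2-TZVP//B3LYP-D3(BJ)/def2-SVP in the gas phase, and the other standard state then gives a 27.0 kcal/mol barrier in free energy (low modes after Grimme, 1 M) above the reactant at its lowest located minimum at ωB97M-V/def2-TZVP//B3LYP-D3(BJ)/def2-SVP in the gas phase.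

What do other functionals and basis sets make of the same structures? Keeping the structures of the saddle point and of the minima on both sides as B3LYP-D3(BJ)/def2-SVP gave them, the barrier in electronic energy above the reactant at its lowest located minimum in the gas phase is 40.9 kcal/mol at B3LYP-D3(BJ)/def2-SVP, 34.1 kcal/mol at B3LYP-D3(BJ)/def2-TZVP, 45.7 kcal/mol at PBE0-D3(BJ)/def2-SVP, 43.2 kcal/mol at ωB97X-D/def2-SVP and 31.8 kcal/mol at ωB97M-V/def2-TZVP. Taken one at a time, in electronic energy in the gas phase, the change from B3LYP-D3(BJ)/def2-SVP to B3LYP-D3(BJ)/def2-TZVP//B3LYP-D3(BJ)/def2-SVP lowers the barrier, counted from the reactant at its lowest located minimum, by 6.8 kcal/mol. Next, in electronic energy in the gas phase, the change from B3LYP-D3(BJ)/def2-SVP to PBE0-D3(BJ)/def2-SVP//B3LYP-D3(BJ)/def2-SVP raises the barrier, counted from the reactant at its lowest located minimum, by 4.8 kcal/mol. Finally, in electronic energy in the gas phase, the change from B3LYP-D3(BJ)/def2-SVP to ωB97X-D/def2-SVP//B3LYP-D3(BJ)/def2-SVP raises the barrier, counted from the reactant at its lowest located minimum, by 2.3 kcal/mol.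

What does a surrounding continuum do to the barrier? Going from the gas phase to a conductor-like polarizable continuum model of acetonitrile at B3LYP-D3(BJ)/def2-SVP, in electronic energy, lowers the barrier, counted from the reactant at its lowest located minimum, by 2.3 kcal/mol. Going from the gas phase to the SMD (solvation model based on density) continuum model of acetonitrile at B3LYP-D3(BJ)/def2-SVP, in electronic energy, lowers the barrier, counted from the reactant at its lowest located minimum, by 1.8 kcal/mol. Going from the gas phase to a conductor-like polarizable continuum model of toluene at B3LYP-D3(BJ)/def2-SVP, in electronic energy, lowers the barrier, counted from the reactant at its lowest located minimum, by 1.3 kcal/mol. Going from the gas phase to the SMD (solvation model based on density) continuum model of toluene at B3LYP-D3(BJ)/def2-SVP, in electronic energy, moves the barrier, counted from the reactant at its lowest located minimum, by 0.7 kcal/mol, which counts as about the same.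

Where does the step lead? The path has a reaction energy of -54.2 kcal/mol in electronic energy between the minima at the two ends of the path at ωB97M-V/def2-TZVP//B3LYP-D3(BJ)/def2-SVP in the gas phase. The separated species give a reaction energy of -53.1 kcal/mol in electronic energy between the separate, relaxed molecules of the two sides at ωB97M-V/def2-TZVP//B3LYP-D3(BJ)/def2-SVP in the gas phase. The geometry's own minima give a reaction energy of -46.2 kcal/mol in electronic energy between the minima at the two ends of the path at B3LYP-D3(BJ)/def2-SVP in the gas phase. The blind forecast of -20.0 kcal/mol for the reaction energy in electronic energy between the separate, relaxed molecules of the two sides at ωB97M-V/def2-TZVP//B3LYP-D3(BJ)/def2-SVP in the gas phase was 33.1 kcal/mol too high.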